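Notes for later, groups at the reacting atoms to begin with. The diene `Cl/[CH:5]=[CH:8]/[CH:1]=[CH2:6]` has a chlorine on its terminal carbon C5, and its other terminal carbon, C6, is a plain methylene; the chain runs C5, C8, C1, C6, with double bonds C5-C8 (drawn trans) and C6-C1. The dienophile `COC(=O)[C:2](Cl)=[CH2:3]` has a chlorine and a methyl ester on C2, and C3 is a plain methylene. The step with its labels: `Cl/[CH:5]=[CH:8]/[CH:1]=[CH2:6].COC(=O)[C:2](Cl)=[CH2:3]>>COC(=O)[C@@:2]1(Cl)[CH2:6][CH:1]=[CH:8][C@@H:5](Cl)[CH2:3]1`. The step drawn here, read from left to right, is a Diels-Alder reaction.

The left side is two separate molecules; the right side is one, `COC(=O)[C@@:2]1(Cl)[CH2:6][CH:1]=[CH:8][C@@H:5](Cl)[CH2:3]1`, with a ring of six carbons. Two bonds form, both between the two molecules: C6-C2 joins the methylene end of the diene to the carbon with the chlorine and the ester, and C5-C3 joins the chlorine-bearing end of the diene to the methylene of the dienophile. The three carbon-carbon double bonds of the left side are gone: C5-C8 drops to a single bond, C6-C1 drops to a single bond, and C2-C3 drops to a single bond. C1-C8 rises to a double bond. In the ring, C3 stands between the two chlorine-bearing carbons, C2 and C5. Both of these are stereocentres as drawn on the right side, and the left side has none.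

The class is one in which two molecules become one; for both reaction energies the reactant side's energy is taken off the product side's: a difference between the separate, relaxed molecules of the two sides; a single level serves throughout, B3LYP-D3(BJ)/def2-SVP in the gas phase, for geometries and harmonic frequencies too; 298.15 K, every species an ideal gas at 1 atm. The electronic reaction energy of this step, -49.6 kcal/mol, becomes -29.7 kcal/mol in free energy: the correction amounts to +19.9 kcal/mol. Two molecules end as one, so free motion has turned into vibration: the entropy term alone comes to +16.0 kcal/mol; the rest of the correction, +3.9 kcal/mol, is zero-point energy and thermal enthalpy. Class aside, over 22,021 computed steps in which two molecules become one, none larger than 28 non-hydrogen atoms, the correction has a median of +18.1 kcal/mol, and four in five lie between +16.1 kcal/mol and +19.7 kcal/mol; for a similar step of a class not counted here: add 18.1 kcal/mol to its electronic reaction energy; margin 2.0 kcal/mol. That margin comes from the classes counted, most of them cycloadditions, and does not hold for every class: many steps that join two molecules add only about 15 kcal/mol. Set apart as this class, 4,078 counted steps show a median correction of +18.9 kcal/mol, with +17.3 kcal/mol to +19.7 kcal/mol for four in five; this step lies over that range. Knowing the class sharpens the estimate: add 18.9 kcal/mol to the electronic reaction energy of a further step to reach the one in free energy, margin 1.6 kcal/mol (how far that range reaches from its median); the two margins come from how far the corrections scatter; the error of the level itself is in neither. For this step the count of molecules alone leads to -31.5 kcal/mol, the calculation to -29.7 kcal/mol: a gap of 1.8 kcal/mol, inside the count's margin of 2.0 kcal/mol. By the class's rule the estimate is -49.6 kcal/mol plus 18.9 kcal/mol, or -30.7 kcal/mol: a gap of 1.0 kcal/mol to the computed -29.7 kcal/mol, inside that rule's margin of 1.6 kcal/mol; the nearer estimate is the class's; since the class's margin is the longer side of the class's range, a step beyond the end nearer the median can still lie inside that margin.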